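`O=c1o[cH:5][cH:7][cH:3][c:1]1Cl.O=[N+]([O-])c1ccc([C:4]#[CH:8])cc1`

Both reactions use the same alkyne, `[CH:8]#[C:4]c1ccc([N+](=O)[O-])cc1`, and a partner built on the same six-membered lactone ring. In both, C1-C4 and C5-C8 form, joining the two molecules, C4-C8 drops from a triple to a double bond, and within the ring C3-C7 rises to a double bond while C1-C3 and C5-C7 drop to single bonds. The chloro member, with its reacting atoms labelled, is `O=c1o[cH:5][cH:7][cH:3][c:1]1Cl.O=[N+]([O-])c1ccc([C:4]#[CH:8])cc1>>O=C1O[C@@H:5]2[CH:7]=[CH:3][C@@:1]1(Cl)[C:4](c1ccc([N+](=O)[O-])cc1)=[CH:8]2`. The trifluoromethyl member differs in one group alone: its ring partner is `O=c1o[cH:5][cH:7][cH:3][c:1]1C(F)(F)F`, with a trifluoromethyl group in place of the chlorine. That group sits on C1, an atom that gains a bond in the step; C5, the ring end of the other new bond, carries neither group.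

Two questions are open for this pair. How high is each barrier? And what differs at each transition state, at C1 and at the alkyne carbon that bonds to it? Unless something else is named, an energy here is an electronic energy at ωB97M-V/def2-TZVP on geometries from B3LYP-D3(BJ)/def2-SVP in the gas phase, and a barrier is counted from the separated molecules. For the barrier, the calculation finds that going from the chloro member to the trifluoromethyl member raises the barrier in electronic energy above the separated molecules at ωB97M-V/def2-TZVP//B3LYP-D3(BJ)/def2-SVP in the gas phase by 3.0 kcal/mol, from 20.6 kcal/mol to 23.6 kcal/mol.

The transition states come next, and bond orders are Wiberg bond orders in the IAO basis and charges are IAO charges, at B3LYP-D3(BJ)/def2-SVP. The bond at the substituted atom is the one to ask about, along with its partner at C5. The two members are about the same in the share of its change in bond order that C1-C4 has made, the share of its change in bond order that C5-C8 has made, the charge on C5 and the charge on C8, all at the transition state. Which of the two new bonds has come further within each member? C5-C8 is further along than C1-C4 at the transition state of the chloro member, and at the transition state of the trifluoromethyl member, C5-C8 is further along than C1-C4. Along the path, the transition state is early in both members.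

What differs lies at the two ends of C1-C4. On the atom that carries the varied group, the charge on C1 at the transition state of the trifluoromethyl member, -0.14 e, is more negative than that at the transition state of the chloro member, -0.09 e. On the alkyne carbon facing it, the charge on C4 at the transition state of the trifluoromethyl member, 0.04 e, is more positive than that at the transition state of the chloro member, 0.01 e.

The step ends in `O=C1O[C@@H]2C=C[C@@]1(Cl)C(c1ccc([N+](=O)[O-])cc1)=C2` for one member and `O=C1O[C@H]2C=C[C@]1(C(F)(F)F)C(c1ccc([N+](=O)[O-])cc1)=C2` for the other, and the reaction energy in electronic energy between the separate, relaxed molecules of the two sides at ωB97M-V/def2-TZVP//B3LYP-D3(BJ)/def2-SVP in the gas phase for the chloro member, -36.6 kcal/mol, and that for the trifluoromethyl member, -36.2 kcal/mol, are about the same. The method behind the geometries has barriers of its own, and the barrier in electronic energy above the separated molecules at B3LYP-D3(BJ)/def2-SVP in the gas phase for the trifluoromethyl member, 15.3 kcal/mol, is higher than that for the chloro member, 12.3 kcal/mol.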